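`C/[N+:5]([O-:2])=[CH:6]/C1CC1.C/[CH:7]=[CH:8]\C=O`

Notes to self: one saddle point, several barriers. C6 carries a cyclopropyl ring and is double-bonded to N5, which bears a methyl group, a formal positive charge and the negatively charged O2. In the other partner, C7 bears a methyl group and C8 bears a formyl group. Drawn out, the step is `C/[N+:5]([O-:2])=[CH:6]/C1CC1.C/[CH:7]=[CH:8]\C=O>>C[N:5]1[O:2][C@@H:7](C)[C@@H:8](C=O)[C@@H:6]1C1CC1`. As drawn, from left to right, this step is a 1,3-dipolar cycloaddition of a nitrone to an alkene. C6-C8 and O2-C7 are the two bonds that form. C6-N5 drops to a single bond, and so does C8-C7. The saddle point is endo, with the formyl group s-cis to the reacting C7-C8 double bond.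

From the structures, the formyl group on C8 should lower the barrier against a plain alkene. The forecaster expected the methyl group on C7 to add some cost. It reasoned that the cyclopropyl group on C6 would stabilize a partial charge at that carbon. For the reaction energy, the forecaster reasoned that two pi bonds would become two sigma bonds. It expected the new ring and the lost conjugation of the formyl group to give some of that gain back. The forecaster concluded that the step would run downhill.

For the energies, energies are given in electronic energy at ωB97M-V/def2-TZVP//B3LYP-D3(BJ)/def2-SVP in the gas phase and a barrier is counted from the separated molecules, unless something else is named. The calculation gives a barrier of 6.6 kcal/mol at ωB97M-V/def2-TZVP//B3LYP-D3(BJ)/def2-SVP in the gas phase, in electronic energy, above the separated molecules. The blind forecast of 14.0 kcal/mol for the barrier in electronic energy above the separated molecules at ωB97M-V/def2-TZVP//B3LYP-D3(BJ)/def2-SVP in the gas phase came out 7.4 kcal/mol too high.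

Now the kinds of energy, for the same saddle point. Zero-point energy comes first, with a barrier of 8.4 kcal/mol at ωB97M-V/def2-TZVP//B3LYP-D3(BJ)/def2-SVP in the gas phase, in electronic energy with zero-point energy, above the separated molecules. Enthalpy brings a barrier of 7.6 kcal/mol at ωB97M-V/def2-TZVP//B3LYP-D3(BJ)/def2-SVP in the gas phase, in enthalpy, above the separated molecules. Free energy comes next, with a barrier of 22.4 kcal/mol at ωB97M-V/def2-TZVP//B3LYP-D3(BJ)/def2-SVP in the gas phase, in free energy (harmonic, 1 atm), above the separated molecules. Changing the treatment of the low modes gives a barrier of 22.4 kcal/mol at ωB97M-V/def2-TZVP//B3LYP-D3(BJ)/def2-SVP in the gas phase, in free energy (low modes after Grimme, 1 atm), above the separated molecules. The standard state of a free energy for dissolved molecules is the fixed reference concentration at which every species is taken to stand. With that reference, the climb comes to a barrier of 20.5 kcal/mol at ωB97M-V/def2-TZVP//B3LYP-D3(BJ)/def2-SVP in the gas phase, in free energy (harmonic, 1 M), above the separated molecules. The low-mode treatment then brings a barrier of 20.5 kcal/mol at ωB97M-V/def2-TZVP//B3LYP-D3(BJ)/def2-SVP in the gas phase, in free energy (low modes after Grimme, 1 M), above the separated molecules.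

Next, the same geometries at other levels: the barrier in electronic energy above the separated molecules in the gas phase, always with the saddle point and the minima on both sides as optimised at B3LYP-D3(BJ)/def2-SVP, comes to 2.7 kcal/mol at B3LYP-D3(BJ)/def2-SVP, 5.1 kcal/mol at M06-2X/6-311+G(d,p), 7.3 kcal/mol at M06-2X/def2-TZVP, 9.4 kcal/mol at ωB97X-D/def2-TZVP and 6.6 kcal/mol at ωB97M-V/def2-TZVP. Read as shifts, in electronic energy in the gas phase, the change from B3LYP-D3(BJ)/def2-SVP to M06-2X/6-311+G(d,p)//B3LYP-D3(BJ)/def2-SVP raises the barrier, counted from the separated molecules, by 2.4 kcal/mol. In electronic energy in the gas phase, the change from B3LYP-D3(BJ)/def2-SVP to M06-2X/def2-TZVP//B3LYP-D3(BJ)/def2-SVP raises the barrier, counted from the separated molecules, by 4.6 kcal/mol. In electronic energy in the gas phase, the change from B3LYP-D3(BJ)/def2-SVP to ωB97X-D/def2-TZVP//B3LYP-D3(BJ)/def2-SVP raises the barrier, counted from the separated molecules, by 6.7 kcal/mol.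

Last, the continuum media. The barrier, counted from the separated molecules, rises by 2.0 kcal/mol on the way from the gas phase into a conductor-like polarizable continuum model of toluene, at B3LYP-D3(BJ)/def2-SVP, in electronic energy. The barrier, counted from the separated molecules, rises by 2.7 kcal/mol on the way from the gas phase into the SMD (solvation model based on density) continuum model of toluene, at B3LYP-D3(BJ)/def2-SVP, in electronic energy. The barrier, counted from the separated molecules, rises by 3.8 kcal/mol on the way from the gas phase into a conductor-like polarizable continuum model of acetonitrile, at B3LYP-D3(BJ)/def2-SVP, in electronic energy. The barrier, counted from the separated molecules, rises by 3.6 kcal/mol on the way from the gas phase into the SMD (solvation model based on density) continuum model of acetonitrile, at B3LYP-D3(BJ)/def2-SVP, in electronic energy.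

The step leads to `C[C@@H]1ON(C)[C@@H](C2CC2)[C@@H]1C=O`. The path has a -22.1 kcal/mol reaction energy at ωB97M-V/def2-TZVP//B3LYP-D3(BJ)/def2-SVP in the gas phase, in electronic energy, between the minima at the two ends of the path. The geometry's own level has a -13.1 kcal/mol reaction energy at B3LYP-D3(BJ)/def2-SVP in the gas phase, in electronic energy, between the minima at the two ends of the path. The step also shows a -33.8 kcal/mol reaction energy at ωB97M-V/def2-TZVP//B3LYP-D3(BJ)/def2-SVP in the gas phase, in electronic energy, between the separate, relaxed molecules of the two sides. The blind forecast of -26.0 kcal/mol for the reaction energy in electronic energy between the separate, relaxed molecules of the two sides at ωB97M-V/def2-TZVP//B3LYP-D3(BJ)/def2-SVP in the gas phase came out 7.8 kcal/mol too high.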